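Let us start with what stands on the board. The first partner, `C=CC[N+:7](=[CH2:8])[O-:2]`, has a positively charged nitrogen N7 that bears an allyl group, a negatively charged oxygen O2 and a double bond to the methylene carbon C8, which carries only hydrogens. The second partner, `C[C:5]#[C:6]C(F)(F)F`, is an alkyne with a methyl group on C5 and a trifluoromethyl group on C6. In the step we are drawing, C8-C5 forms and O2-C6 forms, and the product `C=CC[N:7]1[CH2:8][C:5](C)=[C:6](C(F)(F)F)[O:2]1` is a ring of five atoms in which C5 and C6 are still joined by a double bond. C8-N7 drops to a single bond on the way.

Before we look at any energy, we retell what a forecaster made of these structures alone. The forecaster reasoned that the trifluoromethyl group would polarise the triple bond and leave C6 as the carbon that suits the oxygen end of the dipole, a premise that is probably mistaken, since that group should make C5 the electrophilic carbon that suits the oxygen. From that premise it reasoned that pairing O2 with C6 should keep the saddle point within reach. The forecaster thought that the bare methylene end would meet nothing in its way, and that the allyl group would do nothing much to the dipole. Against that, it reasoned that a linear alkyne would have to bend and should cost something extra. For the reaction energy, the forecaster argued that two pi bonds would be traded for two sigma bonds, so the product should lie well below the start. It thought that the nitrogen-oxygen bond in the ring would take a part of this back.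

Now we need a convention: the level is ωB97M-V/def2-TZVP//B3LYP-D3(BJ)/def2-SVP in the gas phase and the energies are given in electronic energy, unless something else is named; a barrier is counted from the complex of the two partners. For the saddle point, with its reacting atoms in a ring of five, we write down a barrier of 15.4 kcal/mol in electronic energy above the complex of the two partners at ωB97M-V/def2-TZVP//B3LYP-D3(BJ)/def2-SVP in the gas phase. On the height of that climb: the blind forecast of 16.0 kcal/mol for the barrier in electronic energy above the complex of the two partners at ωB97M-V/def2-TZVP//B3LYP-D3(BJ)/def2-SVP in the gas phase was 0.6 kcal/mol too high, which counts as a hit. The blind forecast of -36.0 kcal/mol for the reaction energy in electronic energy between the minima at the two ends of the path at ωB97M-V/def2-TZVP//B3LYP-D3(BJ)/def2-SVP in the gas phase was 11.2 kcal/mol too high.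

The same saddle point can be quoted in other kinds of energy, and we walk through them in turn. With the vibrations at rest included, going from electronic energy to electronic energy with zero-point energy at B3LYP-D3(BJ)/def2-SVP in the gas phase moves the barrier, counted from the complex of the two partners, by 0.6 kcal/mol, which counts as about the same. One column on, going from electronic energy to enthalpy at B3LYP-D3(BJ)/def2-SVP in the gas phase moves the barrier, counted from the complex of the two partners, by 0.5 kcal/mol, which counts as about the same. Next we note a barrier of 18.1 kcal/mol in free energy (harmonic, 1 atm) above the complex of the two partners at ωB97M-V/def2-TZVP//B3LYP-D3(BJ)/def2-SVP in the gas phase. When the low modes are handled after Grimme, the board shows a barrier of 17.3 kcal/mol in free energy (low modes after Grimme, 1 atm) above the complex of the two partners at ωB97M-V/def2-TZVP//B3LYP-D3(BJ)/def2-SVP in the gas phase. The standard state of a free energy for dissolved species is a fixed reference concentration of each species, in place of the reference pressure used for a gas. With that reference we have a barrier of 18.1 kcal/mol in free energy (harmonic, 1 M) above the complex of the two partners at ωB97M-V/def2-TZVP//B3LYP-D3(BJ)/def2-SVP in the gas phase.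

What remains is the level of theory, with the geometries kept as they are: on the geometries optimised at B3LYP-D3(BJ)/def2-SVP, the saddle point's and those of the minima on both sides, the barrier in electronic energy above the complex of the two partners in the gas phase comes to 12.3 kcal/mol at B3LYP-D3(BJ)/def2-SVP, 14.8 kcal/mol at B3LYP-D3(BJ)/def2-TZVP, 15.5 kcal/mol at M06-2X/6-311+G(d,p), 12.7 kcal/mol at PBE0-D3(BJ)/def2-TZVP and 15.4 kcal/mol at ωB97M-V/def2-TZVP. Against the geometry's own level, in electronic energy in the gas phase, the change from B3LYP-D3(BJ)/def2-SVP to B3LYP-D3(BJ)/def2-TZVP//B3LYP-D3(BJ)/def2-SVP raises the barrier, counted from the complex of the two partners, by 2.5 kcal/mol. For the next functional, in electronic energy in the gas phase, the change from B3LYP-D3(BJ)/def2-SVP to M06-2X/6-311+G(d,p)//B3LYP-D3(BJ)/def2-SVP raises the barrier, counted from the complex of the two partners, by 3.1 kcal/mol. And for the last one on our board, in electronic energy in the gas phase, the change from B3LYP-D3(BJ)/def2-SVP to PBE0-D3(BJ)/def2-TZVP//B3LYP-D3(BJ)/def2-SVP moves the barrier, counted from the complex of the two partners, by 0.4 kcal/mol, which counts as about the same.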